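When `[CH2:3]=[N+:9]=[N-:4]` meets `[CH:5]#[C:2]c1ncco1`, which carbon of the triple bond takes the methylene carbon of the three-atom chain? Start by reading the two molecules as drawn. The chain runs C3, N9, N4: a methylene carbon at one end, a central nitrogen, and a terminal nitrogen at the other end. The alkyne has two different carbons. C2 carries the five-membered ring with its oxygen and nitrogen, and C5 carries a hydrogen. What does that give you? Two ends on the chain, two ends on the triple bond, and two ways of pairing them.

Take the pairing that puts C3 on the ring-bearing carbon, `[CH2:3]=[N+:9]=[N-:4].c1coc([C:2]#[CH:5])n1>>c1coc([C:2]2=[CH:5][N:4]=[N:9][CH2:3]2)n1`. C3-C2 forms and N4-C5 forms, and the product is `[CH:5]1=[C:2](c2ncco2)[CH2:3][N:9]=[N:4]1`. In that new ring, C2 is bonded to C3, and C5 is bonded to N4. You will meet this as the substituted carbon at carbon path. Now swap the ends, `[CH2:3]=[N+:9]=[N-:4].c1coc([C:2]#[CH:5])n1>>c1coc([C:2]2=[CH:5][CH2:3][N:9]=[N:4]2)n1`. C3-C5 forms and N4-C2 forms, and the product is `[CH:5]1=[C:2](c2ncco2)[N:4]=[N:9][CH2:3]1`. Here C2 is bonded to N4, and C5 is bonded to C3. This one is the substituted carbon at nitrogen path.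

What do the two have in common? Each makes two new bonds and closes a new five-membered ring from the same five atoms, and in each product C3-N9 drops to a single bond and C2-C5 drops to a double bond. What differs? The sequence of those atoms around the ring. That leaves three questions open for you. What do the two saddle points look like? Where on its path does each one stand? How high is each barrier?

Begin with the substituted carbon at carbon path, where the reacting atoms form a ring of five atoms. The optimised saddle point has lengths of 2.23 Å for C3-C2 and 2.39 Å for N4-C5 at the transition state of the substituted carbon at carbon path. Now to bond orders: by bond order is meant the Wiberg bond order in the IAO basis, at B3LYP-D3(BJ)/def2-SVP. How far has each new bond come? C3-C2 has covered 28% of the way to its product bond order at the transition state of the substituted carbon at carbon path. N4-C5 has covered 21% of the way to its product bond order.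

Turn now to the substituted carbon at nitrogen path, again with a ring of five reacting atoms. In this saddle point you find lengths of 2.15 Å for C3-C5 and 2.54 Å for N4-C2 at the transition state of the substituted carbon at nitrogen path. And the progress of these two bonds? C3-C5 has covered 33% of the way to its product bond order. N4-C2 has covered 16% of the way to its product bond order. Which of this pair has come further? At the transition state of the substituted carbon at nitrogen path, N4-C2 is less advanced than C3-C5. Where do the two saddle points stand along their paths? The transition state is early in both paths.

How high are the two barriers, then? One convention comes in at this point: unless something else is named, an energy here is an electronic energy at ωB97M-V/def2-TZVP on geometries from B3LYP-D3(BJ)/def2-SVP in the gas phase and a barrier is counted from the separated molecules. With the two paths side by side, from the substituted carbon at carbon path to the substituted carbon at nitrogen path the barrier in electronic energy above the separated molecules at ωB97M-V/def2-TZVP//B3LYP-D3(BJ)/def2-SVP in the gas phase goes up by 3.2 kcal/mol, from 11.1 kcal/mol to 14.3 kcal/mol. For the verdict, the substituted carbon at carbon path is favoured over the substituted carbon at nitrogen path, of the paths computed.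

And the two products, how do they compare? The reaction energy in electronic energy between the separate, relaxed molecules of the two sides at ωB97M-V/def2-TZVP//B3LYP-D3(BJ)/def2-SVP in the gas phase on the substituted carbon at nitrogen path, -59.9 kcal/mol, is higher than that on the substituted carbon at carbon path, -61.7 kcal/mol. You can set a second pair of barriers beside the pair you have seen: the barrier in electronic energy above the separated molecules at B3LYP-D3(BJ)/def2-SVP in the gas phase on the substituted carbon at nitrogen path, 10.7 kcal/mol, is higher than that on the substituted carbon at carbon path, 8.0 kcal/mol.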